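Bonds to break in `C[Si](C)(C)O[C@@H]1C[C@H:3]2[CH:9]=[CH:7][C@@H:4]1[C:5](=O)[O:1]2>>O=[C:5]=[O:1].C[Si](C)(C)O[C@@H]1C[CH:3]=[CH:9][CH:7]=[CH:4]1`: C4-C5 and C3-O1; the drawing has no bond to make between atoms that were apart. The step drawn here, read from left to right, is a retro-Diels-Alder loss of carbon dioxide from the bicyclic adduct of a 2-pyrone and an alkene. The reactant `C[Si](C)(C)O[C@@H]1C[C@H:3]2[CH:9]=[CH:7][C@@H:4]1[C:5](=O)[O:1]2` is a bicycle with bridgeheads C3 and C4, each carrying one hydrogen. Three two-atom bridges join them. One is C9 and C7, linked by a double bond, with C9 on C3 and C7 on C4. One is the carbonyl carbon C5 and the ring oxygen O1, with C5 on C4 and O1 on C3. The third is a methylene and a carbon bearing the trimethylsilyloxy group, with the methylene on C3 and the silyloxy carbon on C4. C5 and O1 leave as `O=[C:5]=[O:1]`, and the rest is the six-membered ring `C[Si](C)(C)O[C@H]1[CH:4]=[CH:7][CH:9]=[CH:3]C1`. O1-C5 rises to a double bond, C4-C7 and C9-C3 each rise to a double bond, and C7-C9 drops to a single bond. C3 and C4 are drawn as stereocentres in the reactant and carry no stereo mark in the diene. No structure was relaxed in a solvent model: each such model acts on the gas-phase geometries as they are; a barrier is counted from the reactant at its lowest located minimum; barriers are told in electronic energy, at B3LYP-D3(BJ)/def2-SVP. This step's barrier is 31.1 kcal/mol in the gas phase and 30.1 kcal/mol in a conductor-like polarizable continuum model of toluene; the shift with the change of medium is -1.0 kcal/mol. Across the 400 steps counted in this class, the same change of medium shifts the barrier by -0.9 kcal/mol in the median, and by -1.2 kcal/mol to -0.3 kcal/mol in eight of ten; this step, itself counted, lies within that span. Turning to a further step of this class, take 0.9 kcal/mol off the value in the gas phase, and the result estimates that step's barrier in the conductor-like model of toluene, plus or minus 0.6 kcal/mol (so far does the span reach from its median); what the margin covers is the shift's spread among the counted steps, not a model's error; with 0.6 kcal/mol of margin on 0.9 kcal/mol, eight cases of ten share the sign of the shift, while its size runs from -1.2 kcal/mol to -0.3 kcal/mol. Carried out on this step, the rule gives 31.1 kcal/mol less 0.9 kcal/mol, that is 30.2 kcal/mol; in the conductor-like model of toluene the calculation finds 30.1 kcal/mol, and that leaves 0.1 kcal/mol, inside the margin; without the 0.9 kcal/mol of the rule the gap is 1.0 kcal/mol. On the same geometries the more reliable ωB97M-V/def2-TZVP gives this step a gas-phase barrier of 38.3 kcal/mol.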